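`c1ccc([CH2:8][S:7][S@@:2](C2OCCO2)=[O:1])cc1`

Look at C8 on the left of the drawing: it carries a phenyl ring, the hydrogen H8 and the sulfur S7. S7 is joined to S2, and S2 bears the oxygen O1 and the carbon that sits between the two oxygen atoms of the dioxolane ring. Now you can read the whole step: `c1ccc([CH2:8][S:7][S@@:2](C2OCCO2)=[O:1])cc1>>C1COC([S:2][OH:1])O1.c1ccc([CH:8]=[S:7])cc1`. The step drawn here, read from left to right, is a syn elimination of a thiosulfinate over five centres, giving a thiocarbonyl compound and a sulfenic acid. Which bonds have to change? H8-O1 forms, C8-H8 and S7-S2 break, C8-S7 rises to a double bond, and S2-O1 drops to a single bond.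

What should all this cost you? The forecaster reasoned that a weak sulfur-sulfur single bond would cost less to break than the carbon-sulfur bond of an ordinary sulfoxide pyrolysis. The forecaster expected the phenyl ring on C8 to ease the hydrogen transfer. It thought the compact cyclic arrangement would work against that ease. And the overall balance? The forecaster argued that trading a carbon-hydrogen bond and a sulfur-sulfur bond for an oxygen-hydrogen bond and a carbon-sulfur pi bond would be uphill. It expected conjugation with the phenyl ring to soften that climb.

So how high is the climb? Unless something else is named, barriers are counted from the reactant at its lowest located minimum and given in electronic energy, in the gas phase, at ωB97M-V/def2-TZVP//B3LYP-D3(BJ)/def2-SVP. The calculation arrives at a 26.8 kcal/mol barrier above the reactant at its lowest located minimum, in electronic energy at ωB97M-V/def2-TZVP//B3LYP-D3(BJ)/def2-SVP in the gas phase. The blind forecast of 27.0 kcal/mol for the barrier in electronic energy above the reactant at its lowest located minimum at ωB97M-V/def2-TZVP//B3LYP-D3(BJ)/def2-SVP in the gas phase proved 0.2 kcal/mol too high, which counts as a hit.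

What do you get from other levels on the same structures? On the geometries optimised at B3LYP-D3(BJ)/def2-SVP, the saddle point's and those of the minima on both sides, the barrier in electronic energy above the reactant at its lowest located minimum in the gas phase comes to 16.0 kcal/mol at B3LYP-D3(BJ)/def2-SVP, 23.1 kcal/mol at PBE0-D3(BJ)/def2-TZVP, 22.2 kcal/mol at ωB97X-D/6-311+G(d,p), 27.2 kcal/mol at ωB97X-D/def2-TZVP and 26.8 kcal/mol at ωB97M-V/def2-TZVP. Now measure each one against the level of the geometries. Going from B3LYP-D3(BJ)/def2-SVP to PBE0-D3(BJ)/def2-TZVP//B3LYP-D3(BJ)/def2-SVP, in electronic energy in the gas phase, raises the barrier, counted from the reactant at its lowest located minimum, by 7.1 kcal/mol. Next, going from B3LYP-D3(BJ)/def2-SVP to ωB97X-D/6-311+G(d,p)//B3LYP-D3(BJ)/def2-SVP, in electronic energy in the gas phase, raises the barrier, counted from the reactant at its lowest located minimum, by 6.2 kcal/mol. Then, going from B3LYP-D3(BJ)/def2-SVP to ωB97X-D/def2-TZVP//B3LYP-D3(BJ)/def2-SVP, in electronic energy in the gas phase, raises the barrier, counted from the reactant at its lowest located minimum, by 11.2 kcal/mol.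

And what if you surround the molecule with a continuum? Take the polar medium and then the nonpolar one. Going from the gas phase to a conductor-like polarizable continuum model of acetonitrile at B3LYP-D3(BJ)/def2-SVP, in electronic energy, moves the barrier, counted from the reactant at its lowest located minimum, by 0.0 kcal/mol: the two values count as about the same; and going from the gas phase to the SMD (solvation model based on density) continuum model of acetonitrile at B3LYP-D3(BJ)/def2-SVP, in electronic energy, moves the barrier, counted from the reactant at its lowest located minimum, by 0.4 kcal/mol: the two values count as about the same. Going from the gas phase to a conductor-like polarizable continuum model of toluene at B3LYP-D3(BJ)/def2-SVP, in electronic energy, moves the barrier, counted from the reactant at its lowest located minimum, by 0.0 kcal/mol: the two values count as about the same; and going from the gas phase to the SMD (solvation model based on density) continuum model of toluene at B3LYP-D3(BJ)/def2-SVP, in electronic energy, moves the barrier, counted from the reactant at its lowest located minimum, by 0.4 kcal/mol: the two values count as about the same.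

Where does the step lead you? The path closes with a reaction energy of 2.5 kcal/mol between the minima at the two ends of the path, in electronic energy at B3LYP-D3(BJ)/def2-SVP in the gas phase. The calculation also reports a reaction energy of 10.7 kcal/mol between the minima at the two ends of the path, in electronic energy at ωB97M-V/def2-TZVP//B3LYP-D3(BJ)/def2-SVP in the gas phase. The step carries a reaction energy of 17.0 kcal/mol between the separate, relaxed molecules of the two sides, in electronic energy at ωB97M-V/def2-TZVP//B3LYP-D3(BJ)/def2-SVP in the gas phase. The blind forecast of 15.0 kcal/mol for the reaction energy in electronic energy between the separate, relaxed molecules of the two sides at ωB97M-V/def2-TZVP//B3LYP-D3(BJ)/def2-SVP in the gas phase proved 2.0 kcal/mol too low, which counts as a hit.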